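`C/[N:5]=[N+:3](\C)[N-:6]C(=O)C(F)(F)F.C[C:4]#[CH:2]>>C[N:5]1[N:3](C)[N:6](C(=O)C(F)(F)F)[C:4](C)=[CH:2]1`

`C/[N:5]=[N+:3](\C)[N-:6]C(=O)C(F)(F)F.Br[C:4]#[CH:2]>>C[N:5]1[N:3](C)[N:6](C(=O)C(F)(F)F)[C:4](Br)=[CH:2]1`

One class holds both reactions shown: taken from left to right as drawn, either one is a 1,3-dipolar cycloaddition of an azimine to an alkyne.

Same in both: the left-hand side holds the azimine, a chain of three nitrogens, N5, N3 and N6. N5 carries a methyl group and is double-bonded to N3. N3 carries a methyl group and the formal positive charge. N6 carries the trifluoroacetyl group and the formal negative charge. Its partner on the left-hand side is a terminal alkyne, with hydrogen on C2 and the varied group on C4. The right-hand side of each reaction is a single molecule, a five-membered ring running N5, N3, N6, C4, C2. For both reactions, two bonds form: N5-C2 and N6-C4. No bond is lost outright. N5-N3 drops to a single bond, C2-C4 drops to a double bond, and the two formal charges are gone. The one group that changes stands on C4: a methyl group in the methyl member, a bromine atom in the bromo member. On the left-hand side, it sits on the alkyne carbon C4; on the right-hand side, on the ring carbon C4. Either way, it stands directly on an atom whose bonds change. On the right-hand side, that atom is bonded to N6 and C2.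

Right-hand side less left-hand side, taken between the separate, relaxed molecules of the two sides: that is either member's reaction energy; structures are not part of the comparison: reactants and products are the gas-phase ones in both media; only the medium changes; the reaction energies stay electronic and at B3LYP-D3(BJ)/def2-SVP; lower means more negative or less positive, and a lower member is named only where the two differ by more than 1.0 kcal/mol.

In the gas phase, -64.5 kcal/mol is computed as the reaction energy of the methyl member, -65.5 kcal/mol as that of the bromo member; with a difference of 1.0 kcal/mol no lower member is named.

Taken in a conductor-like polarizable continuum model of toluene, the reaction energy is -59.2 kcal/mol in the methyl member's case and -60.9 kcal/mol in the bromo member's: a difference of 1.7 kcal/mol, and the bromo member lies lower.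

Subtracting the methyl member's reaction energy from the bromo member's gives the energy of a formal exchange: the bromo member's reaction forwards, the methyl member's backwards.

The shifts from the gas phase to the conductor-like model of toluene are +5.3 kcal/mol (the methyl member) and +4.6 kcal/mol (the bromo member); the difference was -1.0 kcal/mol and becomes -1.7 kcal/mol: a change of 0.7 kcal/mol.

From 377 reactions of this class 570 pairs were formed and counted: by size, reaction energies shift by 3.7 kcal/mol in the median and differences change by 0.8 kcal/mol; eight in ten differences change by no more than 1.7 kcal/mol; for the 447 pairs that can be ranked in the gas phase, the ranking in the conductor-like model of toluene is the same in 423, reversed in none and too close to call in 24; this pair was itself counted.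

On a further pair from this class, the difference in the conductor-like model of toluene can be put equal to the one in the gas phase, a rule that is off by 1.7 kcal/mol or less eight times out of ten; of the 447 ranked pairs the ranking survives in 423; one reaction energy alone shifts by 3.7 kcal/mol in the median, at least double the 0.8 kcal/mol of a difference; the counts compare one setting with the other and give no verdict on the continuum model.

In this pair the difference changes by 0.7 kcal/mol, within the rule's 1.7 kcal/mol; and a ranking is possible in the conductor-like model of toluene (the bromo member lower) but not in the gas phase.

How often such an estimate holds was counted on some computed cases of the class; for further cases it may hold less often.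

With the geometries unchanged, a better level, ωB97M-V/def2-TZVP, gives gas-phase reaction energies of -61.5 kcal/mol for the methyl member and -62.8 kcal/mol for the bromo member.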